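Which groups sit at the reacting atoms of `Fc1cccc(-c2ccccc2[C:5]2=[CH:8][C:3](=[O:2])[C:10](=[O:6])[O:4]2)c1>>Fc1cccc(-c2ccccc2[C:5]([CH:8]=[C:3]=[O:2])=[O:4])c1.[C-:10]#[O+:6]`? The left-hand molecule holds a five-membered ring. In it, C10 stands between the ring oxygen O4 and C3, and it carries the carbonyl oxygen O6. C3 carries the carbonyl oxygen O2, C8 links C3 to C5, and C5 bears the biaryl group. Which bonds have to go? Two bonds break, O4-C10 and C10-C3, and C10 leaves with O6 as carbon monoxide. As drawn, O4-C5 rises to a double bond, C3-C8 rises to a double bond, C10-O6 rises to a triple bond and C8-C5 drops to a single bond. The step drawn here, read from left to right, is a loss of carbon monoxide from a furan-2,3-dione to an alpha-oxoketene.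

What has to be known is the price of this. The forecaster reasoned that the adjacent carbonyl groups repelled each other and primed the reactant to lose C10. The forecaster thought that breaking two bonds while gaining only multiple-bond character would demand a real climb. The forecaster argued that the new carbonyl and ketene bonds and the stability of carbon monoxide would not quite repay the broken bonds, leaving the products uphill.

Which barrier, though? Fix the terms first: unless something else is named, an energy here is an electronic energy at ωB97M-V/def2-TZVP on geometries from B3LYP-D3(BJ)/def2-SVP in the gas phase, and a barrier is counted from the reactant at its lowest located minimum. The calculation arrives at a barrier of 28.6 kcal/mol in electronic energy above the reactant at its lowest located minimum at ωB97M-V/def2-TZVP//B3LYP-D3(BJ)/def2-SVP in the gas phase. The blind forecast of 33.0 kcal/mol for the barrier in electronic energy above the reactant at its lowest located minimum at ωB97M-V/def2-TZVP//B3LYP-D3(BJ)/def2-SVP in the gas phase came out 4.4 kcal/mol too high.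

Does that number survive a change in the kind of energy? With the vibrational ground state included, the saddle point stands at a barrier of 25.7 kcal/mol in electronic energy with zero-point energy above the reactant at its lowest located minimum at ωB97M-V/def2-TZVP//B3LYP-D3(BJ)/def2-SVP in the gas phase. The enthalpy of activation is the heat content of the saddle point minus that of the reactant, with zero-point and thermal vibrational energy counted in. Next comes a barrier of 26.4 kcal/mol in enthalpy above the reactant at its lowest located minimum at ωB97M-V/def2-TZVP//B3LYP-D3(BJ)/def2-SVP in the gas phase. The free energy brings a barrier of 24.7 kcal/mol in free energy (harmonic, 1 atm) above the reactant at its lowest located minimum at ωB97M-V/def2-TZVP//B3LYP-D3(BJ)/def2-SVP in the gas phase. Treating the low modes separately brings a barrier of 24.9 kcal/mol in free energy (low modes after Grimme, 1 atm) above the reactant at its lowest located minimum at ωB97M-V/def2-TZVP//B3LYP-D3(BJ)/def2-SVP in the gas phase. A change of standard state leaves two entries to read: a barrier of 24.7 kcal/mol in free energy (harmonic, 1 M) above the reactant at its lowest located minimum at ωB97M-V/def2-TZVP//B3LYP-D3(BJ)/def2-SVP in the gas phase and a barrier of 24.9 kcal/mol in free energy (low modes after Grimme, 1 M) above the reactant at its lowest located minimum at ωB97M-V/def2-TZVP//B3LYP-D3(BJ)/def2-SVP in the gas phase.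

And the method, on unchanged geometries? The barrier in electronic energy above the reactant at its lowest located minimum in the gas phase, always with the saddle point and the minima on both sides as optimised at B3LYP-D3(BJ)/def2-SVP, comes to 29.3 kcal/mol at B3LYP-D3(BJ)/def2-SVP, 28.3 kcal/mol at B3LYP-D3(BJ)/6-31G(d), 33.0 kcal/mol at PBE0-D3(BJ)/def2-TZVP and 28.6 kcal/mol at ωB97M-V/def2-TZVP. Against the geometry's own level, going from B3LYP-D3(BJ)/def2-SVP to PBE0-D3(BJ)/def2-TZVP//B3LYP-D3(BJ)/def2-SVP, in electronic energy in the gas phase, raises the barrier, counted from the reactant at its lowest located minimum, by 3.7 kcal/mol.

What of a surrounding medium? Going from the gas phase to a conductor-like polarizable continuum model of toluene at B3LYP-D3(BJ)/def2-SVP, in electronic energy, raises the barrier, counted from the reactant at its lowest located minimum, by 1.3 kcal/mol, and going from the gas phase to the SMD (solvation model based on density) continuum model of toluene at B3LYP-D3(BJ)/def2-SVP, in electronic energy, raises the barrier, counted from the reactant at its lowest located minimum, by 2.5 kcal/mol. Two further models complete the set: going from the gas phase to a conductor-like polarizable continuum model of acetonitrile at B3LYP-D3(BJ)/def2-SVP, in electronic energy, raises the barrier, counted from the reactant at its lowest located minimum, by 2.4 kcal/mol, and going from the gas phase to the SMD (solvation model based on density) continuum model of acetonitrile at B3LYP-D3(BJ)/def2-SVP, in electronic energy, raises the barrier, counted from the reactant at its lowest located minimum, by 3.4 kcal/mol.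

Where does the step lead? The path ends show a reaction energy in electronic energy between the minima at the two ends of the path at B3LYP-D3(BJ)/def2-SVP in the gas phase that comes to 18.2 kcal/mol. They also show a reaction energy in electronic energy between the minima at the two ends of the path at ωB97M-V/def2-TZVP//B3LYP-D3(BJ)/def2-SVP in the gas phase that comes to 11.8 kcal/mol. Full separation brings a reaction energy in electronic energy between the separate, relaxed molecules of the two sides at ωB97M-V/def2-TZVP//B3LYP-D3(BJ)/def2-SVP in the gas phase that comes to 13.7 kcal/mol. The blind forecast of 8.0 kcal/mol for the reaction energy in electronic energy between the separate, relaxed molecules of the two sides at ωB97M-V/def2-TZVP//B3LYP-D3(BJ)/def2-SVP in the gas phase came out 5.7 kcal/mol too low.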